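Take the groups on and next to the reacting atoms, as you can read them from the drawing: `[CH3:7][OH:6].COC[C:1](c1ccccc1Cl)=[O:9]>>[CH2:7]=[O:6].COC[C@@H:1](c1ccccc1Cl)[OH:9]`. The step drawn here, read from left to right, is an uncatalysed transfer of two hydrogens from an alcohol to a carbonyl group.

What does the alcohol bring? It is methanol, `[CH3:7][OH:6]`. C7 carries three hydrogens, H7 among them, and O6 stands between C7 and H6. And the carbonyl partner? It is a ketone, `COC[C:1](=[O:9])c1ccccc1Cl`. Its carbonyl carbon C1 is double-bonded to O9 and holds two carbon groups. One is a benzene ring with a chlorine on the ring carbon next to the one attached to C1. The other is a methylene group that carries a methoxy group, which places an ether oxygen two bonds from C1. C1 and O9 carry no hydrogen in this ketone.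

Which hydrogens change partners? There are two of them, H7 and H6. H7 passes from carbon to carbon: the H7-C7 bond breaks and the H7-C1 bond forms. H6 passes from oxygen to oxygen: the O6-H6 bond breaks and the H6-O9 bond forms. And the two carbon-oxygen bonds? C7-O6 rises to a double bond, and C1-O9 drops to a single bond. The chlorine, the benzene ring and the methoxy group have no bond among these changes.

What do you have at the end? C7 and O6 now form formaldehyde, `[CH2:7]=[O:6]`. The ketone has become the secondary alcohol `COC[C@H:1]([OH:9])c1ccccc1Cl`, in which C1 bears the new hydrogen (the former H7) and a hydroxyl group, O9 with the former H6, and is drawn with one defined configuration.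

Barriers from the separated molecules, in electronic energy, in the gas phase, on geometries optimised at B3LYP-D3(BJ)/def2-SVP. The barrier of this step: 22.4 kcal/mol at B3LYP-D3(BJ)/def2-SVP; 28.2 kcal/mol at B3LYP-D3(BJ)/def2-TZVP; the move, +5.8 kcal/mol. Of its class 38 steps are computed alike: for them that move has a median of +5.4 kcal/mol, and eight of ten lie between +4.4 kcal/mol and +6.1 kcal/mol: this step lies inside that span. The barrier at B3LYP-D3(BJ)/def2-SVP with the class's median added came within 1.0 kcal/mol of the barrier at B3LYP-D3(BJ)/def2-TZVP in eight of ten or more of these steps: allow for as much on a next step of the class. Tried on this step: 27.8 kcal/mol expected, 28.2 kcal/mol found at B3LYP-D3(BJ)/def2-TZVP: off by 0.4 kcal/mol, inside the allowance.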